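Student: What does the saddle point look like when the allyl group of `[CH2:7]=[CH:3][CH2:10][O:11][c:1]1cc[cH:8][c:5](-c2cccnc2)[cH:6]1` moves from oxygen to the ring carbon beside the pyridyl-bearing position, and how high does it stand?

Tutor: Let me begin with somebody who saw only the drawn structures. The forecaster pictured a single pericyclic shift through a cyclic array of six atoms in the boat arrangement. The forecaster reasoned that the ring gives up its stabilisation on the way to the dienone. The forecaster judged that the two main bond changes would be of like progress, so it expected a central transition state. For the barrier the forecaster argued that the aryl group on C5 would press on the incoming allyl end at the neighbouring C6. It thought that the remote pyridyl nitrogen would add only a mild pull. The boat arrangement was expected to cost something on top of that, so the barrier should come out toward the top of the range that the forecaster had in mind for such shifts. The new carbon-carbon contact was expected to be the longer of the two partial bonds, and the stretched carbon-oxygen contact was guessed somewhat below it.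

Now read the structures yourself. In the labelled reactant `c1cncc(-[c:5]2[cH:8]cc[c:1]([O:11][CH2:10][CH:3]=[CH2:7])[cH:6]2)c1` the oxygen O11 sits on ring carbon C1 and carries the allyl chain C10, C3, C7. The ring carbon C6 lies between C1 and C5, and C5 bears the pyridyl ring. In the product `C1=C[CH:8]=[C:5](c2cccnc2)[C@@H:6]([CH2:7][CH:3]=[CH2:10])[C:1]1=[O:11]` the chain hangs on C6 through C7. The bond C6-C7 forms and the bond O11-C10 breaks. C1-O11 rises to a double bond, and so does C10-C3. C3-C7 drops to a single bond. The atoms C6, C1, O11, C10, C3 and C7 close the ring of six at the saddle point, in a boat shape. C8-C5 lies outside that ring.

We take the geometry next. The ether link starts with O11-C10 at 1.42 Å at the reactant end of the path. The optimised saddle point has C6-C7 at 2.26 Å at the transition state. For this contact, the forecast of 2.20 Å for C6-C7 is 0.06 Å shorter than the calculated value and counts as a hit. The ether bond stands there with O11-C10 at 2.18 Å. The forecast of 2.00 Å for O11-C10 is 0.18 Å shorter than the calculated value.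

How far have the two bonds come? A word on terms: by bond order is meant the Wiberg bond order in the IAO basis, by charge the IAO charge, at B3LYP-D3(BJ)/def2-SVP. The saddle point carries a C6-C7 bond order of 0.35 at the transition state and an O11-C10 bond order of 0.26. In terms of progress, C6-C7 has covered 37% of the way to its product bond order, while O11-C10 has covered 72% of the way to its product bond order. By this measure the two changes are further apart in progress than the forecaster guessed, with the breaking bond ahead. Over the pair, the two forming and breaking bonds have made 55% of their change in bond order on average. On the place of the saddle point along the path, the blind forecast that the transition state would be central holds: the saddle point is central.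

That leaves the height. The convention comes before any energy: the level is PBE0-D3(BJ)/def2-TZVP//B3LYP-D3(BJ)/def2-SVP in the gas phase and the energies are given in free energy (harmonic, 1 atm), unless something else is named; a barrier is counted from the reactant at its lowest located minimum. The product side lies at an 8.0 kcal/mol reaction energy in free energy (harmonic, 1 atm) between the separate, relaxed molecules of the two sides at PBE0-D3(BJ)/def2-TZVP//B3LYP-D3(BJ)/def2-SVP in the gas phase. The calculation finds a barrier of 38.4 kcal/mol in free energy (harmonic, 1 atm) above the reactant at its lowest located minimum at PBE0-D3(BJ)/def2-TZVP//B3LYP-D3(BJ)/def2-SVP in the gas phase. As to the height, the blind forecast of 38.0 kcal/mol for the barrier in free energy (harmonic, 1 atm) above the reactant at its lowest located minimum at PBE0-D3(BJ)/def2-TZVP//B3LYP-D3(BJ)/def2-SVP in the gas phase lies 0.4 kcal/mol under the calculated value and counts as a hit.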